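`C[C@H:4]1[O:8][C@H:6]2CC[C@H:3]21`

As drawn, a methyl group sits on C4 and one methylene group sits on each of C3 and C6; the reaction is `C[C@H:4]1[O:8][C@H:6]2CC[C@H:3]21>>C[CH:4]=[O:8].C1C[CH:6]=[CH:3]1`. The bonds that change in this step: a carbon-carbon bond breaks, a carbon-oxygen bond breaks, a carbon-carbon single bond becomes a double bond and a carbon-oxygen single bond becomes a double bond; the members of its class, steps that start from one molecule, drawn from two public data sets and recomputed here, share this pattern. In the steps of one class the same bonds change and the same ones share an atom; the members have at most 9 non-hydrogen atoms. The reactant is a bicycle of two four-membered rings that share the C3-C6 bond. One ring runs through C3, C4, O8 and C6; in the other, the two methylene groups are bonded to each other and link C6 to C3. C3, C4 and C6 each also carry one hydrogen, and they are the three stereocentres of the drawing. O8 is bound to C4 and C6 alone and bears no further group. C4-C3 and O8-C6 break, and they are opposite sides of the oxygen-containing ring. C4-O8 and C6-C3, the remaining two sides of that ring, each rise to a double bond. Two molecules result. Acetaldehyde, `C[CH:4]=[O:8]`, has a new carbonyl group made of C4 and O8, with C4 now bearing its methyl group, its hydrogen and the doubly bonded oxygen. Cyclobutene, `[CH:6]1=[CH:3]CC1`, has a new double bond between C3 and C6, each of which now bears one hydrogen and one methylene group. Neither product has a stereocentre. Gas phase, electronic energies, barriers from the minimum at the reactant end of the path; the geometries come from B3LYP-D3(BJ)/def2-SVP. Between B3LYP-D3(BJ)/def2-SVP and ωB97M-V/def2-TZVP this step's barrier moves by +1.8 kcal/mol: from 62.0 kcal/mol to 63.8 kcal/mol. Over 99 steps of the class, computed alike, that change has a median of +3.8 kcal/mol; its middle eight tenths run from +1.7 kcal/mol to +5.4 kcal/mol: this step lies inside that span. The barrier at B3LYP-D3(BJ)/def2-SVP with the class's median added came within 2.1 kcal/mol of the barrier at ωB97M-V/def2-TZVP in eight of ten or more of these steps: allow for as much on a next step of the class. Left as it stands, this step's 62.0 kcal/mol at B3LYP-D3(BJ)/def2-SVP lies 1.8 kcal/mol from its barrier at ωB97M-V/def2-TZVP; once the median is added the distance is 2.0 kcal/mol (the sum: 65.8 kcal/mol): within the allowance; for this one step adding the median widens the miss. This step is itself among the 99 steps counted.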